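Open to view were the drawn structures and the list of bonds that change; every calculated energy, distance and bond order stayed hidden from the forecaster. The step as drawn is `c1coc(-c2ccc[n:1][c:5]2[N:7]=[N+:9]=[N-:8])c1>>c1coc(-c2ccc[n:1]3[n:8][n:9][n:7][c:5]23)c1`. The step drawn here, read from left to right, is an azide-tetrazole ring closure.

The reactant has a six-membered pyridine ring with a five-membered furan ring on one carbon and an azide group on the neighbouring carbon. That neighbouring carbon, C5, is also bonded to the ring nitrogen N1. The azide runs from N7, which is bonded to C5, through the central N9 to the terminal N8. N1 and N8 are unbonded in the reactant, and N1-N8 is the one bond that forms. No bond breaks as drawn. The product has a five-membered ring of four nitrogens and one carbon, fused to the six-membered ring. The furan ring takes no part in the bonds that change.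

The forecaster pictured the lone pair on N1 reaching toward N8. It reasoned that the azide would bend as N8 swung toward N1. The forecaster assumed that conjugation of N7 with the pyridine ring would already favour a suitable starting arrangement. The forecaster reasoned that the barrier would depend on two costs. These would be bending the azide away from linearity and localizing the lone pair on N1, but the forecaster was mistaken about the second, since that lone pair is already localized in the plane of the pyridine ring. The forecaster expected the gain of the new ring to stand against them. It judged that the furyl group should have a small effect on the barrier. The forecaster inferred a height for the barrier from that balance. The forecaster pictured a noticeably bent azide at the transition state. It expected N8 to stand inside van der Waals contact of N1. The N1-N8 distance should still be far longer than the final ring bond. The forecaster concluded that this distance would place the transition state midway along the path. A central transition state was therefore expected.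

The calculation takes up the same questions in turn, geometry before energy. It locates a saddle point with a single imaginary frequency of 261i cm-1. Along the path the bonds change in one stage. What does the closing bond look like at that saddle point? The optimised structure has N1-N8 at 2.03 Å at the transition state. The forecast of 2.00 Å for N1-N8 came out 0.03 Å too short, which counts as a hit. The closed ring has N1-N8 at 1.35 Å at the product end of the path.

How far have the changing bonds come at the saddle point? Bond orders are Wiberg bond orders in the IAO basis and charges are IAO charges, at B3LYP-D3(BJ)/def2-SVP. Three bonds can be compared there, and the computed structure carries N1-N8 with a bond order of 0.41 at the transition state, C5-N7 with a bond order of 1.16 and N9-N8 with a bond order of 2.12. N1-N8 has made 33% of its change in bond order. The blind forecast that the transition state would be central does not hold: the transition state is early.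

What charges stand at the two ends of the closing bond? On the ring nitrogen the calculation has -0.31 e on N1 at the reactant end of the path and -0.19 e on N1 at the transition state. The terminal azide nitrogen carries -0.13 e on N8 at the reactant end of the path and -0.07 e on N8 at the transition state.

The remaining questions concern energy. For these, energies are given in electronic energy at PBE0-D3(BJ)/def2-TZVP//B3LYP-D3(BJ)/def2-SVP in the gas phase, unless something else is named, and a barrier is counted from the minimum at the reactant end of the path. The closure as a whole comes with a -7.3 kcal/mol reaction energy in electronic energy between the minima at the two ends of the path at PBE0-D3(BJ)/def2-TZVP//B3LYP-D3(BJ)/def2-SVP in the gas phase. For the surroundings, going from the gas phase to the SMD (solvation model based on density) continuum model of acetonitrile at B3LYP-D3(BJ)/def2-SVP, in electronic energy, lowers the barrier, counted from the reactant at its lowest located minimum, by 1.2 kcal/mol. In the second solvent, going from the gas phase to the SMD (solvation model based on density) continuum model of toluene at B3LYP-D3(BJ)/def2-SVP, in electronic energy, moves the barrier, counted from the reactant at its lowest located minimum, by 0.8 kcal/mol, which counts as about the same. The last question is the height of the climb itself. With the saddle point and the minima on both sides kept as optimised at B3LYP-D3(BJ)/def2-SVP, the barrier in electronic energy above the minimum at the reactant end of the path in the gas phase comes to 18.7 kcal/mol at B3LYP-D3(BJ)/def2-SVP, 16.9 kcal/mol at B3LYP/6-31G(d), 16.3 kcal/mol at B3LYP-D3(BJ)/6-31G(d), 21.3 kcal/mol at M06-2X/6-311+G(d,p) and 18.6 kcal/mol at PBE0-D3(BJ)/def2-TZVP. The blind forecast of 23.0 kcal/mol for the barrier in electronic energy above the minimum at the reactant end of the path at PBE0-D3(BJ)/def2-TZVP//B3LYP-D3(BJ)/def2-SVP in the gas phase came out 4.4 kcal/mol too high.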